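The nitro member: `N#CC[N:5]=[N+:6]=[N-:4].C[C:9]([N+](=O)[O-])=[CH2:3]>>C[C@@:9]1([N+](=O)[O-])[N:5](CC#N)[N:6]=[N:4][CH2:3]1`

The methyl member: `N#CC[N:5]=[N+:6]=[N-:4].C[C:9](C)=[CH2:3]>>C[C:9]1(C)[N:5](CC#N)[N:6]=[N:4][CH2:3]1`

As drawn, from left to right, either reaction is a 1,3-dipolar cycloaddition of an azide to an alkene.

What stays the same in both: the azide, `N#CC[N:5]=[N+:6]=[N-:4]`, a chain of three nitrogens, N5, N6 and N4, in which N5 carries a methylene bearing a cyano group. Also shared: the alkene's terminal methylene carbon C3, double-bonded to C9, and one methyl group on C9. Two bonds form in both reactions, N5-C9 and N4-C3, so the substituted end of the azide joins the substituted alkene carbon, and the free nitrogen end joins the methylene end. As drawn, no bond breaks outright. C9-C3 drops to a single bond, and N5-N6 drops to a single bond. The one group that changes sits on C9. The nitro member has a nitro group there, in `[CH2:3]=[C:9](C)[N+](=O)[O-]`, and the methyl member has a second methyl group, in `[CH2:3]=[C:9](C)C`. C9 is one end of the new bond N5-C9, so the changed group stands directly on a reacting atom. Each product is a five-membered ring of N5, N6, N4, C3 and C9, with a double bond between N6 and N4: `C[C@:9]1([N+](=O)[O-])[CH2:3][N:4]=[N:6][N:5]1CC#N` for the nitro member, `C[C:9]1(C)[CH2:3][N:4]=[N:6][N:5]1CC#N` for the methyl member. The cyanomethyl arm stays on N5.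

The energies in both media rest on the geometries optimised in the gas phase; the kind of energy and the level stay the same throughout: electronic energy, at B3LYP-D3(BJ)/def2-SVP; both members' barriers are counted from the separated molecules; two barriers that lie 1.0 kcal/mol or less apart count as too close to call.

In the gas phase, the nitro member has a barrier of 10.9 kcal/mol and the methyl member one of 12.2 kcal/mol: the nitro member has the lower one, by 1.3 kcal/mol.

In a conductor-like polarizable continuum model of toluene the calculation gives 12.3 kcal/mol for the nitro member and 12.9 kcal/mol for the methyl member: the two lie 0.6 kcal/mol apart, too close to call.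

Between the gas phase and the conductor-like model of toluene the two barriers move by +1.4 kcal/mol (the nitro member) and +0.7 kcal/mol (the methyl member); the methyl member's barrier less the nitro member's makes a gap of +1.3 kcal/mol before the change and of +0.6 kcal/mol after, a move of 0.7 kcal/mol.

Among 490 counted pairs that 505 reactions of the class form, a gap moves by 0.3 kcal/mol in the median where a barrier moves by 0.8 kcal/mol (sizes alone), and by 0.6 kcal/mol or less in eight pairs of ten; where the gap is called in the gas phase, in 278 pairs, the order holds in the conductor-like model of toluene in 253, turns in none and is too close to call in 25; the count holds this pair too.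

For a further pair of this class, what the gap is in the gas phase serves as the estimate in the conductor-like model of toluene, and 0.6 kcal/mol is what eight of ten keep within; a barrier by itself moves by 0.8 kcal/mol in the median, at least twice as far as a gap (0.3 kcal/mol); these numbers are on the change of medium alone, not on how true the continuum model is.

With 0.7 kcal/mol, the move of this pair's gap lies beyond the 0.6 kcal/mol that eight of ten keep; and the order that is called in the gas phase cannot be called in the conductor-like model of toluene.

How often such an estimate holds was counted on some computed cases of the class; for further cases it may hold less often.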